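On seeing the two structures, the forecaster thought of a dipole closing onto an alkyne. It pictured the diazo carbon and the terminal nitrogen reaching for the two alkyne carbons, so that a ring with two adjacent nitrogens would result.

What do the drawn structures say? In them partner A is `COC(=O)[C:7](C#N)=[N+:5]=[N-:6]`, which bears N5, N6 and C7, and partner B is `[CH:1]#[C:9]C(C)=O`, which bears C1 and C9. C7 carries the ester group and the cyano group, and C9 carries the acetyl group, while C1 is the terminal carbon of the alkyne. C7-C1 forms and N6-C9 forms, so a ring closes. The product is `COC(=O)[C@@:7]1(C#N)[CH:1]=[C:9](C(C)=O)[N:6]=[N:5]1`, in which C7 has become a ring carbon with four single bonds.

How high should the climb be? The forecaster reasoned that the ester group and the cyano group would make C7 a weaker nucleophile. It thought that the acetyl group would make the alkyne short of electrons too, and that C1 would be its most electrophilic site. The forecaster judged the pairing to be electronically mismatched, so the flow from dipole to alkyne was expected to be weakened. To that it reasoned that the loss of freedom of two separate molecules should be added.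

How long should the two new bonds be at the saddle point? The forecaster expected the dipole carbon to reach for the terminal alkyne carbon before the nitrogen would find its partner. The carbon-carbon contact should therefore be the tighter of the two, and the nitrogen-carbon contact was expected to stay clearly longer.

Where along the way should the saddle point lie? The forecaster pictured both bonds as still long with the alkyne already bending, and it concluded that the transition state would be central.

Now to the optimised saddle point, where the reacting atoms form a ring of five. Its character as a saddle point rests on a single imaginary frequency of 459i cm-1. In that motion C7-C1 makes up 62% of the stretching of the two forming bonds in the imaginary mode, and N6-C9 makes up 38% of the stretching of the two forming bonds in the imaginary mode.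

The carbon-carbon contact comes next: the optimised structure has C7-C1 measuring 2.13 Å at the transition state. The forecast of 2.20 Å for C7-C1 was 0.07 Å too long, which counts as a hit. For scale, the finished ring has C7-C1 measuring 1.50 Å at the product end of the path.

Then the nitrogen-carbon contact, for which the geometry shows N6-C9 measuring 2.27 Å at the transition state. On this distance, the forecast of 2.60 Å for N6-C9 was 0.33 Å too long.

How far have the bonds come? A convention is needed here: the charges are IAO charges and the bond orders are of Wiberg's kind, in the IAO basis, at B3LYP-D3(BJ)/def2-SVP. By that count C7-C1 has made 35% of its change in bond order at the transition state, and N6-C9 has made 25% of its change in bond order. Across the pair, the two forming bonds have made 30% of their change in bond order on average. Along with this goes a synchronicity of 0.84 at the transition state, and along the path the bonds change in one stage. As for the place of the saddle point on the way, the blind forecast that the transition state would be central does not hold: this is an early transition state.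

What does it take to bring the two molecules into shape? For the energies, barriers are counted from the separated molecules; unless something else is named they are given in free energy (harmonic, 1 M), in the gas phase, at ωB97M-V/def2-TZVP//B3LYP-D3(BJ)/def2-SVP. Bending the diazo compound takes 22.6 kcal/mol of electronic energy to distort partner A into its transition-state shape at B3LYP-D3(BJ)/def2-SVP in the gas phase. The alkyne asks for 8.7 kcal/mol of electronic energy to distort partner B into its transition-state shape at B3LYP-D3(BJ)/def2-SVP in the gas phase. Against these stands an electronic interaction energy of -17.5 kcal/mol between the two distorted partners at the transition state at B3LYP-D3(BJ)/def2-SVP in the gas phase. The result of this analysis is a 13.9 kcal/mol barrier in electronic energy above the separated molecules at B3LYP-D3(BJ)/def2-SVP in the gas phase.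

How high, finally, is the climb that counts for the rate? The calculation finds a 29.2 kcal/mol barrier in free energy (harmonic, 1 M) above the separated molecules at ωB97M-V/def2-TZVP//B3LYP-D3(BJ)/def2-SVP in the gas phase. Set against that number, the blind forecast of 28.0 kcal/mol for the barrier in free energy (harmonic, 1 M) above the separated molecules at ωB97M-V/def2-TZVP//B3LYP-D3(BJ)/def2-SVP in the gas phase was 1.2 kcal/mol too low, which counts as a hit.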